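`COC(=O)[N-:9][N+:4](C)=[CH2:3].CO[C:6](C)=[CH2:2]`

What does this step do to its bonds, and what margin belongs on the barrier of a further step of the same class? Read off the drawing, a methoxycarbonyl group sits on N9 and a methyl group on the neighbouring N4, next to the methylene end C3, while a methoxy group and a methyl group sit on C6, next to the methylene end C2: `COC(=O)[N-:9][N+:4](C)=[CH2:3].CO[C:6](C)=[CH2:2]>>COC(=O)[N:9]1[N:4](C)[CH2:3][C@:6](C)(OC)[CH2:2]1`.

As drawn, from left to right, this step is a 1,3-dipolar cycloaddition of an azomethine imine to an alkene.

The dipole is the chain N9, N4, C3, with a formal negative charge on N9, a formal positive charge on N4, and a double bond between N4 and C3. The alkene has its double bond between C6 and C2; C6 carries both substituents and C2 carries two hydrogens. Two bonds form. C3-C6 is a new bond between the methylene end of the dipole and the substituted alkene carbon, and N9-C2 is a new bond between the ester-bearing nitrogen and the methylene end of the alkene. C3-N4 drops to a single bond, and C6-C2 drops to a single bond. The product holds a new five-membered ring, and its formal charges are gone: N9 is a neutral nitrogen bearing the ester group, N4 is a neutral nitrogen bearing the methyl group, and C6 is a stereocentre bearing methyl, methoxy, C3 and C2.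

One level throughout, B3LYP-D3(BJ)/def2-SVP, geometries and harmonic frequencies included; 298.15 K, ideal gases at 1 atm each; in this class two molecules meet at the saddle point; each barrier is taken from the separated molecules. Zero-point energy, thermal enthalpy and entropy all change on the way up; the first two changes, and minus the temperature times the third, make the electronic barrier a free energy of activation. A correction of +14.2 kcal/mol leads from this step's barrier of 9.7 kcal/mol in electronic energy to 23.9 kcal/mol in free energy. At the saddle point the two partners travel and tumble as one body; the free motion that is lost shows in the entropy term, +13.6 kcal/mol by itself. Counted over 101 of the class's steps, the correction has a median of +14.6 kcal/mol; the middle four fifths reach from +13.8 kcal/mol to +15.4 kcal/mol; the step told here lies inside that range. On a further step of the class add 14.6 kcal/mol to the electronic barrier and keep a margin of 0.8 kcal/mol: that held in at least four of five counted steps. 9.7 kcal/mol plus 14.6 kcal/mol makes 24.3 kcal/mol; computed: 23.9 kcal/mol; the gap, 0.4 kcal/mol, lies inside the margin.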